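What barrier does the reaction of `c1cnncn1` with `C=C(C)C(C)C` have, and how far does the number differ from level to level?

In `[cH:5]1[cH:8][n:1][n:3][cH:7][n:6]1` the six-membered ring holds three nitrogens and three carbons, and each of the carbons carries one hydrogen. C8 has N1 and C5 as neighbours, while C7 sits between N3 and N6. Two paths around the ring connect these carbons: one runs through N1 and N3, the other through C5 and N6. In `CC(C)[C:2](C)=[CH2:4]`, C4 is a methylene end with two hydrogens, and C2 carries a methyl group and an isopropyl group.

The product is `CC(C)[C@:2]1(C)[C@H:8]2[CH:5]=[N:6][C@H:7]([N:3]=[N:1]2)[CH2:4]1`. C8-C2 forms and C7-C4 forms in this step. N1-N3 rises to a double bond, C5-N6 rises to a double bond, and C2-C4 drops to a single bond. In the product, C2 is bonded to C8, C4, the methyl group and the isopropyl group.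

The saddle point and the minima on both sides were optimised at B3LYP-D3(BJ)/def2-SVP. How high is the barrier at that level, what do ωB97M-V/def2-TZVP and ωB97X-D/6-311+G(d,p) give as single points on those structures, and what shift separates each of them from the starting level?

The level is B3LYP-D3(BJ)/def2-SVP in the gas phase and the energies are given in electronic energy, unless something else is named; a barrier is counted from the separated molecules. The calculation finds a barrier of 17.9 kcal/mol in electronic energy above the separated molecules at B3LYP-D3(BJ)/def2-SVP in the gas phase. For the step as a whole, it has a reaction energy in electronic energy between the separate, relaxed molecules of the two sides at B3LYP-D3(BJ)/def2-SVP in the gas phase that comes to -13.2 kcal/mol.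

Now take the single points in turn, beginning with ωB97M-V/def2-TZVP. This calculation yields a barrier of 22.1 kcal/mol in electronic energy above the separated molecules at ωB97M-V/def2-TZVP//B3LYP-D3(BJ)/def2-SVP in the gas phase. The two sides of the reaction are separated by a reaction energy in electronic energy between the separate, relaxed molecules of the two sides at ωB97M-V/def2-TZVP//B3LYP-D3(BJ)/def2-SVP in the gas phase that comes to -17.5 kcal/mol. As for the shift, in electronic energy in the gas phase, the change from B3LYP-D3(BJ)/def2-SVP to ωB97M-V/def2-TZVP//B3LYP-D3(BJ)/def2-SVP raises the barrier, counted from the separated molecules, by 4.2 kcal/mol.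

One single point remains. It yields a barrier of 21.8 kcal/mol in electronic energy above the separated molecules at ωB97X-D/6-311+G(d,p)//B3LYP-D3(BJ)/def2-SVP in the gas phase. Between the two sides stands a reaction energy in electronic energy between the separate, relaxed molecules of the two sides at ωB97X-D/6-311+G(d,p)//B3LYP-D3(BJ)/def2-SVP in the gas phase that comes to -17.2 kcal/mol. Finally, in electronic energy in the gas phase, the change from B3LYP-D3(BJ)/def2-SVP to ωB97X-D/6-311+G(d,p)//B3LYP-D3(BJ)/def2-SVP raises the barrier, counted from the separated molecules, by 3.9 kcal/mol.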